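What does "the barrier" of this step mean, when one saddle point can be quoted as several correct numbers?

The bonds that have to be made in `C[c:2]1o[c:8](C)[cH:6][cH:4]1.Fc1cccc([CH:7]=[O:3])c1>>C[C@:2]12O[C@:8](C)([CH:6]=[CH:4]1)[O:3][C@@H:7]2c1cccc(F)c1` are C2-C7 and C8-O3. The bond that gives way is the double bond C7-O3, which drops to a single bond. In the five-membered ring, C2-C4 and C6-C8 drop to single bonds, and C4-C6 rises to a double bond. C2 and C8 are the two ring carbons that carry methyl groups and stand next to the ring oxygen of `Cc1ccc(C)o1`. C7 and O3 are the aldehyde group of `O=Cc1cccc(F)c1`. As drawn, from left to right, this step is a hetero-Diels-Alder reaction of a diene with a heterodienophile. At the transition state the reacting atoms form a ring of six atoms, and the shape is endo.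

Three things are open. From which starting point is the barrier counted? What does it read at other levels on the same structures? What happens to it in a continuum medium?

The setting, unless another is named: electronic energy, ωB97M-V/def2-TZVP//B3LYP-D3(BJ)/def2-SVP, the gas phase, with a barrier measured from the separated molecules. For this step the calculation finds a barrier of 20.0 kcal/mol at ωB97M-V/def2-TZVP//B3LYP-D3(BJ)/def2-SVP in the gas phase, in electronic energy, above the separated molecules.

The two partners also form a complex at the reactant end of the path, and this minimum is a starting point of its own. Counted from there, the step has a barrier of 26.0 kcal/mol at ωB97M-V/def2-TZVP//B3LYP-D3(BJ)/def2-SVP in the gas phase, in electronic energy, above the complex of the two partners.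

The distance between the two zeros can also be read at the level of the geometries. Counted from the complex of the two partners the barrier in electronic energy at B3LYP-D3(BJ)/def2-SVP in the gas phase is 8.4 kcal/mol higher than counted from the separated molecules. One caution: in a basis of this size each partner borrows the other's basis functions once the two are close, which lowers the complex and the transition state by a few kcal/mol against the separated molecules (basis-set superposition).

Next comes the level of theory, with the structures left as they are.

Level after level on the same structures (the saddle point and the minima on both sides, from B3LYP-D3(BJ)/def2-SVP), the barrier in electronic energy above the separated molecules in the gas phase reads 19.9 kcal/mol at B3LYP-D3(BJ)/def2-SVP, 23.6 kcal/mol at B3LYP-D3(BJ)/def2-TZVP, 19.8 kcal/mol at M06-2X/6-311+G(d,p), 20.1 kcal/mol at ωB97X-D/def2-SVP and 20.0 kcal/mol at ωB97M-V/def2-TZVP. Taken one by one, set against B3LYP-D3(BJ)/def2-SVP, B3LYP-D3(BJ)/def2-TZVP//B3LYP-D3(BJ)/def2-SVP raises the barrier, counted from the separated molecules, by 3.7 kcal/mol; both barriers are in electronic energy in the gas phase. In the same comparison, set against B3LYP-D3(BJ)/def2-SVP, M06-2X/6-311+G(d,p)//B3LYP-D3(BJ)/def2-SVP moves the barrier, counted from the separated molecules, by 0.1 kcal/mol: the two values count as about the same; both barriers are in electronic energy in the gas phase. Likewise, set against B3LYP-D3(BJ)/def2-SVP, ωB97X-D/def2-SVP//B3LYP-D3(BJ)/def2-SVP moves the barrier, counted from the separated molecules, by 0.2 kcal/mol: the two values count as about the same; both barriers are in electronic energy in the gas phase.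

Last comes the medium. What becomes of the barrier when a continuum surrounds the molecules? In the calculation, at B3LYP-D3(BJ)/def2-SVP, in electronic energy, a conductor-like polarizable continuum model of acetonitrile in place of the gas phase moves the barrier, counted from the separated molecules, by 0.5 kcal/mol: the two values count as about the same. Beside that, at B3LYP-D3(BJ)/def2-SVP, in electronic energy, the SMD (solvation model based on density) continuum model of acetonitrile in place of the gas phase moves the barrier, counted from the separated molecules, by 0.9 kcal/mol: the two values count as about the same. For the second medium, at B3LYP-D3(BJ)/def2-SVP, in electronic energy, a conductor-like polarizable continuum model of toluene in place of the gas phase moves the barrier, counted from the separated molecules, by 0.3 kcal/mol: the two values count as about the same. With the other model of it, at B3LYP-D3(BJ)/def2-SVP, in electronic energy, the SMD (solvation model based on density) continuum model of toluene in place of the gas phase raises the barrier, counted from the separated molecules, by 1.3 kcal/mol.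

Where does the step lead? The step has a reaction energy of 6.0 kcal/mol at ωB97M-V/def2-TZVP//B3LYP-D3(BJ)/def2-SVP in the gas phase, in electronic energy, between the minima at the two ends of the path. The path also has a reaction energy of 14.5 kcal/mol at B3LYP-D3(BJ)/def2-SVP in the gas phase, in electronic energy, between the minima at the two ends of the path.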